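Let us put the step on the board and start from the drawing alone: `C[N:6]([Cl:4])[B-:3]1([c:2]2cccc(Cl)c2)OCCO1>>C[N:6]([B:3]1OCCO1)[c:2]1cccc(Cl)c1.[Cl-:4]`.

The forecaster thought of N6 with its chlorine as the electrophilic end and of the bond from boron to C2 as the nucleophile. Now we read the drawing together. On the left, C2 belongs to a benzene ring that carries a chlorine in the meta position, and C2 is bonded to B3. B3 carries the formal negative charge and has four bonds, to C2, to N6 and to two oxygens. The ring that carries the two oxygens has five members. N6 holds a methyl group and Cl4. On the right, N6 holds the methyl group, C2 and B3, and Cl4 stands alone as chloride. C2-N6 forms; C2-B3 breaks; N6-Cl4 breaks. The step drawn here, read from left to right, is a shift of carbon from boron to nitrogen with loss of chloride.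

Let us stay a while with the forecaster, who has only this drawing. The forecaster pictured the three bond changes as one motion with chloride pushed out on the side opposite the aryl group. It reasoned that chloride on nitrogen would be a good leaving group. The forecaster argued that the neutral product with its boron-nitrogen conjugation would be very stable. The overall step should then be strongly downhill. A strongly downhill step of this kind should have a transition state that comes early along the path. The forecaster inferred that the carbon-nitrogen bond would still be long. The nitrogen-chlorine bond should be only somewhat stretched, and the carbon-boron bond should be only partly loosened. For the climb the forecaster expected two costs. The aryl group would have to twist until it stood antiperiplanar to the chlorine, and charge would have to move from boron onto the departing chloride. Polar surroundings should help the forming chloride. The forecaster reasoned that no strong bond would be fully broken before the new one began to form. It concluded with one figure for the barrier and one distance each for the forming and the breaking bond.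

Now we turn to the computed structures and take the bonds one at a time, beginning with the new one. The product holds a C2-N6 distance of 1.40 Å at the product end of the path. The transition state has a C2-N6 distance of 2.17 Å at the transition state. The forecast of 2.15 Å for C2-N6 was 0.02 Å too short, which counts as a hit.

Next we look at the bond to the leaving chlorine. The optimised reactant holds an N6-Cl4 distance of 1.82 Å at the reactant end of the path. At the saddle point we find an N6-Cl4 distance of 2.42 Å at the transition state. The forecast of 2.25 Å for N6-Cl4 was 0.17 Å too short.

That leaves the bond to boron on our board. Here the reactant has a C2-B3 distance of 1.64 Å at the reactant end of the path, and the saddle point has a C2-B3 distance of 1.74 Å at the transition state.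

How high is the pass that joins these structures? We need our terms for every energy from here on: the level is B3LYP-D3(BJ)/def2-TZVP//B3LYP-D3(BJ)/ma-def2-SVP (with p functions on hydrogen) in a conductor-like polarizable continuum model of tetrahydrofuran, the energies are given in free energy (low modes after Grimme, 1 atm) and a barrier is counted from the minimum at the reactant end of the path, unless something else is named; the geometries were optimised in that medium too. The barrier in free energy (low modes after Grimme, 1 atm) above the minimum at the reactant end of the path in a conductor-like polarizable continuum model of tetrahydrofuran, always with the saddle point and the minima on both sides as optimised at B3LYP-D3(BJ)/ma-def2-SVP (with p functions on hydrogen), comes to 10.8 kcal/mol at B3LYP-D3(BJ)/ma-def2-SVP (with p functions on hydrogen), 21.7 kcal/mol at M06-2X/def2-TZVP, 17.3 kcal/mol at PBE0-D3(BJ)/def2-TZVP, 19.4 kcal/mol at ωB97X-D/def2-TZVP and 13.4 kcal/mol at B3LYP-D3(BJ)/def2-TZVP. The blind forecast of 13.0 kcal/mol for the barrier in free energy (low modes after Grimme, 1 atm) above the minimum at the reactant end of the path at B3LYP-D3(BJ)/def2-TZVP//B3LYP-D3(BJ)/ma-def2-SVP (with p functions on hydrogen) in a conductor-like polarizable continuum model of tetrahydrofuran was 0.4 kcal/mol too low, which counts as a hit.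

Across the step as drawn, the calculation arrives at a reaction energy of -66.9 kcal/mol between the minima at the two ends of the path, in free energy (low modes after Grimme, 1 atm) at B3LYP-D3(BJ)/def2-TZVP//B3LYP-D3(BJ)/ma-def2-SVP (with p functions on hydrogen) in a conductor-like polarizable continuum model of tetrahydrofuran.

Two more quantities now come onto the board: by bond order is meant the Wiberg bond order in the IAO basis, by charge the IAO charge, at B3LYP-D3(BJ)/ma-def2-SVP (with p functions on hydrogen). We start with the atoms, one line each. The leaving chlorine appears as Cl4 with a charge of -0.13 e at the reactant end of the path, then as Cl4 with a charge of -0.66 e at the transition state. Nitrogen shows N6 with a charge of -0.35 e at the reactant end of the path, then N6 with a charge of -0.21 e at the transition state. On the moving carbon we write C2 with a charge of -0.10 e at the reactant end of the path, then C2 with a charge of -0.05 e at the transition state. Boron carries B3 with a charge of 0.37 e at the reactant end of the path, then B3 with a charge of 0.40 e at the transition state.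

Now the bonds themselves. The saddle point carries a C2-N6 bond order of 0.28, a C2-B3 bond order of 0.61 and an N6-Cl4 bond order of 0.37.

How far has each bond come between the two ends of the path? C2-N6 stands at 24% of its change in bond order, and C2-B3 stands at 28% of its change in bond order. N6-Cl4 stands at 60% of its change in bond order. At the transition state, N6-Cl4 is further along than C2-N6, and at the transition state, C2-B3 is less advanced than N6-Cl4. On average the three forming and breaking bonds stand at 37% of their change in bond order at the transition state. As one figure for the three bonds, the calculation offers a synchronicity of 0.70 at the transition state.

Where on the path, then, does the saddle point stand? The blind forecast that the transition state would be early holds: this is an early transition state.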